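How high is the barrier for this one step? I begin with the drawing: `[C@@H](c1ccccc1)(n1c2c(cc(F)cc2)cc1)[C@@H](O)C[N:9](CC)CCC[CH2:3][Br:2]>>c1(ccc2n(ccc2c1)[C@@H](c1ccccc1)[C@H](C[N+:9]1(CCC[CH2:3]1)CC)O)F.[Br-:2]`. The drawing shows a displacement of bromide by an amine of the same chain, which closes a ring.

I list the changes. N9-C3 forms. C3-Br2 breaks. Those are the two bonds I have to watch.

Now the neighbours. N9 carries three carbon groups: an ethyl group, the chain of four carbons that stops at C3, and a methylene group leading to the carbon with the hydroxyl group. The next carbon along that side chain bears a phenyl ring and the nitrogen of a fluorinated indole. C3 is a methylene end, bonded to its chain neighbour and to Br2. Neither of the two drawn stereocentres is part of a changing bond. The product holds a five-membered ring. Its nitrogen has a formal positive charge, and bromide stands apart as an anion.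

Two questions are open. How long are the two bonds at the saddle point? What bond order does each carry there?

I take the lengths now. My two anchors are C3-Br2 at 1.95 Å in the path's first minimum and N9-C3 at 1.53 Å in the path's last minimum. The saddle point shows 2.04 Å for N9-C3 and 2.52 Å for C3-Br2 at the transition state.

Next, the bond orders. Here the bond orders are Wiberg values, taken from GFN2-xTB. The calculation gives a bond order of 0.33 for N9-C3 in the transition state and a bond order of 0.54 for C3-Br2.

Now I return to my opening question. The source of both energies and geometries is the neural network potential OrbMol v2. Counting starts at the starting minimum, with gas-phase electronic energy, except where stated. This step needs a 26.5 kcal/mol barrier. The path started from one starting conformer.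

One thing remains: the energy of the product side. The ring closure comes with a -3.1 kcal/mol reaction energy, from start to end of the path, where the products lie together as an ion pair. The potential was built to copy ωB97M-V in def2-TZVPD.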